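The trifluoromethyl member is `C[C:6](=[O:4])[C:7](C(F)(F)F)=[C:8]=[O:1].C[C:5]#[CH:10]>>C[c:6]1[o:4][cH:10][c:5](C)[c:8](=[O:1])[c:7]1C(F)(F)F`, and the dimethoxymethyl member is `COC(OC)[C:7](=[C:8]=[O:1])[C:6](C)=[O:4].C[C:5]#[CH:10]>>COC(OC)[c:7]1[c:8](=[O:1])[c:5](C)[cH:10][o:4][c:6]1C`.

Taken from left to right as drawn, the one reaction is a [4+2] cycloaddition of an alpha-oxoketene with an alkyne to a 4H-pyran-4-one and so is the other.

The two structures differ at a single position: the group on C7 is a trifluoromethyl group in the trifluoromethyl member and a dimethoxymethyl group in the dimethoxymethyl member. On the left-hand side of each reaction stand two molecules. One is the alpha-oxoketene, in which C7 bears that group, is double-bonded to C8 of the ketene unit with its oxygen O1, and is single-bonded to C6, the carbon of an acetyl unit with its oxygen O4. The other is the alkyne, with a triple bond C10-C5, a methyl group on C5 and a hydrogen on C10. On the right-hand side stands one molecule with a six-membered ring of one oxygen atom and five carbon atoms. It has two bonds that the left-hand side lacks: O4-C10 forms, and C8-C5 forms. No bond between two atoms is gone; C6-C7 rises to a double bond, O4-C6 and C7-C8 each drop to a single bond, and C10-C5 drops to a double bond. The changed group sits on C7 on both sides, an atom whose bonds change, and C7 is next to C8, an end of the new C8-C5 bond.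

The level B3LYP-D3(BJ)/def2-SVP and electronic energy are common to the four reaction energies; both reaction energies are defined alike: the difference between the separate, relaxed molecules of the two sides, with the left-hand side subtracted; the same structures, those optimised in the gas phase, are used in both media; two reaction energies within 1.0 kcal/mol of each other are too close to call; otherwise the more negative one is named as the lower. In the gas phase, -61.8 kcal/mol is computed as the reaction energy of the trifluoromethyl member, -64.0 kcal/mol as that of the dimethoxymethyl member, so that the dimethoxymethyl member lies 2.2 kcal/mol lower. The trifluoromethyl member's reaction energy in a conductor-like polarizable continuum model of acetonitrile amounts to -62.6 kcal/mol, the dimethoxymethyl member's to -62.2 kcal/mol, 0.4 kcal/mol from each other: no lower member is named. Subtracting the trifluoromethyl member's reaction energy from the dimethoxymethyl member's gives the energy of a formal exchange: the dimethoxymethyl member's reaction forwards, the trifluoromethyl member's backwards. As the medium changes, the trifluoromethyl member's reaction energy shifts by -0.8 kcal/mol, the dimethoxymethyl member's by +1.8 kcal/mol; the difference between the two changes by 2.6 kcal/mol, from -2.2 kcal/mol to +0.4 kcal/mol. From 229 reactions of this class 333 pairs were formed and counted: by size, reaction energies shift by 0.9 kcal/mol in the median and differences change by 0.4 kcal/mol; eight in ten differences change by no more than 1.1 kcal/mol; a lower member is named in the gas phase in 217 pairs; in the conductor-like model of acetonitrile that member stays lower in 196, gives way in 1, and the call is too close in 20; this pair was itself counted. In the case of one more pair from this class, the difference in the conductor-like model of acetonitrile can be put equal to the one in the gas phase, a rule that is off by 1.1 kcal/mol or less eight times out of ten; of the 217 ranked pairs the ranking survives in 196; one reaction energy alone shifts by 0.9 kcal/mol in the median, at least double the 0.4 kcal/mol of a difference; whether the continuum model is right in itself, these counts do not say. The rule, applied to this pair, misses by 2.6 kcal/mol, outside the 1.1 kcal/mol allowed; and a ranking is possible in the gas phase (the dimethoxymethyl member lower) but not in the conductor-like model of acetonitrile.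

How often such an estimate holds was counted on some computed cases of the class; for further cases it may hold less often.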